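Start with what is drawn in `N#[C:7][CH2:9]O.C[OH:6]>>O[CH3:9].C[O:6][C:7]#N`. C7 is the cyano carbon, triple-bonded to nitrogen and joined to C9. C9 is a methylene carbon that carries a hydroxyl group. In the partner, O6 carries a methyl group and H6. C9 keeps its hydroxyl group on both sides, O6 keeps its methyl group, and the nitrogen stays on C7. What moves: the cyano group goes from C9 to O6, and H6 goes from O6 to C9. So C9-H6 forms, C7-O6 forms, O6-H6 breaks and C9-C7 breaks, and the reacting atoms make a ring of four atoms at the transition state.

The forecaster reasoned that the triple bond to nitrogen made C7 strongly electrophilic. O6 should therefore add there with ease. The forecaster argued that C9 was a poor leaving group with no low-lying orbital to take up charge. Its departure would have to be coupled to delivery of H6 from O6. The forecaster thought that poor overlap in the four-center arrangement would keep the barrier high. The forecaster concluded that C7-O6 would form before C9-H6 because addition to C7 should be much easier than the hydrogen transfer. The path should then run in two stages through a single saddle. The forecaster expected a late transition state because the costly events would come after O6 had bonded.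

Now along the path. Unless something else is named, an energy here is an electronic energy at B3LYP-D3(BJ)/def2-SVP in the gas phase, and a barrier is counted from the complex of the two partners. The bond orders are of Wiberg's kind, in the IAO basis. Watch C7-O6 and O6-H6 here: at 4% of the stretch of the path in which the bonds change the electronic energy at B3LYP-D3(BJ)/def2-SVP in the gas phase is 32.0 kcal/mol above the complex of the two partners, with C9-H6 at 2.36 Å (bond order 0.00), C7-O6 at 1.85 Å (0.23), O6-H6 at 0.97 Å (0.85), C9-C7 at 1.49 Å (1.00).

Do the bonds change together or one after the other? The blind forecast that the path would run in two stages does not hold: along the path the bonds change in one stage. The two new bonds are the pair to compare: C7-O6 reaches half of its change at 40% of the stretch of the path in which the bonds change, and C9-H6 reaches half of its change at 59% of that stretch. The two breaking bonds go next: O6-H6 reaches half of its change at 51% of that stretch, and C9-C7 reaches half of its change at 56% of that stretch. The blind forecast that C7-O6 would change before C9-H6 along the path has the numbers leaning in its favor: they put C7-O6 ahead, though not by enough on every measure for a firm call.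

Where does the transition state lie? The transition state comes at 53% of the stretch of the path in which the bonds change. The blind forecast that the transition state would be late does not hold: judged by how far the bond changes have come at the transition state, 49% on average (under 40% early, over 60% late), the transition state is central; the per cent of the stretch says where it lies on the way, which is another measure. At the transition state, C7-O6 is further along than C9-H6, and O6-H6 is further along than C9-H6 at the transition state.

How high is the saddle? The calculation gives a 99.4 kcal/mol barrier in electronic energy above the complex of the two partners at ωB97M-V/def2-TZVP//B3LYP-D3(BJ)/def2-SVP in the gas phase. Next to it stands a 94.0 kcal/mol barrier in electronic energy above the complex of the two partners at B3LYP-D3(BJ)/def2-SVP in the gas phase. The blind forecast of 60.0 kcal/mol for the barrier in electronic energy above the complex of the two partners at B3LYP-D3(BJ)/def2-SVP in the gas phase lies 34.0 kcal/mol under the calculated value.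

All four labelled bonds at the saddle, C9-H6 and O6-H6 above all: at 53% of the stretch of the path in which the bonds change the electronic energy at B3LYP-D3(BJ)/def2-SVP in the gas phase is 94.0 kcal/mol above the complex of the two partners, with C9-H6 at 1.42 Å (bond order 0.30), C7-O6 at 1.46 Å (0.79), O6-H6 at 1.28 Å (0.37), C9-C7 at 1.77 Å (0.58). At 53% of that stretch the path is not yet at its end: the energy there lies 85.7 kcal/mol above the minimum at the product end of the path. For the whole path the calculation puts down a reaction energy in electronic energy between the minima at the two ends of the path at B3LYP-D3(BJ)/def2-SVP in the gas phase that comes to 8.3 kcal/mol.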